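The case is a single step, `COc1cccc(c1)Cn1cnc2ncn[c:3]([Cl:6])c21.C[NH:9]C>>c12n(cnc1ncn[c:3]2[NH+:9](C)C)Cc1cc(OC)ccc1.[Cl-:6]`. The substrate is a six-membered ring with two nitrogen atoms, fused to a five-membered ring with two nitrogen atoms. C3 carries Cl6, and its two ring neighbours are a nitrogen atom and a fusion carbon. That fusion carbon bears the nitrogen atom that holds the methoxybenzyl group. In the dimethylamine, N9 carries two methyl groups and one hydrogen. Between the two sides of the drawing, C3-N9 forms and C3-Cl6 breaks. On the right, N9 bears its two methyl groups, its hydrogen and a positive formal charge, and the chlorine stands apart as chloride.

In kind, the step is an attack of a neutral amine at a chlorine-bearing heteroaryl carbon.

How high is the barrier of this step? To which kind of energy does a figure for it belong, and from which zero is it counted?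

For this discussion, gas-phase electronic energy is meant, measured from the separate molecules, if nothing else is said. The energies and structures were produced by a neural network potential named OrbMol v2.

The calculation gives the step a 10.1 kcal/mol barrier, in electronic energy, above the isolated molecules. What becomes of this figure when the kind of energy changes? The treatment of low modes after Grimme places the entropy of each vibration between that of a harmonic oscillator and that of a free rotor, nearer the rotor the softer the vibration, while zero-point energy and enthalpy stay harmonic. In free energy (1 atm, 298 K, Grimme's treatment of low modes), the barrier from the separated molecules lies 14.9 kcal/mol above its value in electronic energy. The step then carries a 25.0 kcal/mol barrier, in free energy, above the isolated molecules. The path was traced from a single initial conformer.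

From where is the barrier counted? A step with two partners offers two zeros. From the complex of the two partners the electronic barrier is 7.8 kcal/mol higher than from the separated molecules. The same saddle point then carries a 17.9 kcal/mol barrier, in electronic energy, above the partners' complex. In free energy, the corresponding figure is a 19.9 kcal/mol barrier, in free energy, above the complex of the two partners.

Where does the step lead? The step has a -12.5 kcal/mol reaction energy, in electronic energy, from one end of the path to the other, with the products together as an ion pair (a count that starts at the reactant complex). The potential stands in for ωB97M-V/def2-TZVPD. A fit to DFT on steps of this kind lowered the energy of the saddle point by three tenths of a kcal/mol.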